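Question: for the step `COC(=O)[CH2:3][C:9]1([O:8][C:4](SC)=[S:7])CCC1>>COC(=O)[CH:3]=[C:9]1CCC1.CS[C:4](=[O:8])[SH:7]`, which bonds change between the named atoms, and how far is its reaction energy corrected between two kinds of energy?

In the reactant `COC(=O)[CH2:3][C:9]1([O:8][C:4](=[S:7])SC)CCC1`, a methyl ester group sits on C3, a methylene carbon that carries H3. The neighbouring carbon C9 belongs to a four-membered carbon ring and carries O8. O8 joins C9 to the thiocarbonyl carbon C4, which bears a methylthio group and the doubly bonded sulfur S7.

As drawn, from left to right, this step is a Chugaev elimination.

The product side has two molecules. One of them, `COC(=O)[CH:3]=[C:9]1CCC1`, is an unsaturated methyl ester in which C3 keeps one hydrogen and is doubly bonded to the ring carbon C9. The other, `CS[C:4](=[O:8])[SH:7]`, is a small open molecule built around C4, with O8 as its carbonyl oxygen and S7 as a thiol sulfur carrying the former H3.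

H3-S7 forms as the new bond, while H3-C3 breaks and C9-O8 breaks. C9-O8 is the single link in the reactant between the non-hydrogen atoms of the two products. C3-C9 rises to a double bond, and O8-C4 rises to a double bond as well. C4-S7 drops to a single bond. The ester group on C3 stands directly on the new double bond, with the ring carbon C9 at its other end.

Throughout this class one molecule becomes two; the level is B3LYP-D3(BJ)/def2-SVP in the gas phase, for geometries and harmonic frequencies too; both reaction energies are taken between the separate, relaxed molecules of the two sides, the reactant side's energy being taken off the product side's; free energies are for ideal gases at 298.15 K, each species at 1 atm. The correction of this step is -19.1 kcal/mol: its reaction energy is 15.3 kcal/mol in electronic energy and -3.8 kcal/mol in free energy. -14.9 kcal/mol is the entropy term by itself: splitting one molecule into two trades vibration for translation and rotation; zero-point energy and thermal enthalpy make up the other -4.2 kcal/mol of the correction. Whatever the class, over 8,144 computed steps in which one molecule becomes two, the largest with 24 non-hydrogen atoms, -15.1 kcal/mol is the median correction, and from -17.1 kcal/mol to -13.3 kcal/mol lie four in five; so a step of no known class is estimated by its electronic reaction energy less 15.1 kcal/mol, with 2.0 kcal/mol as the margin. The margin is too narrow for some kinds of splitting, though, which take off about 18 kcal/mol. Narrowed to this class (152 counted steps) the median correction is -18.1 kcal/mol and four in five fall between -19.3 kcal/mol and -17.2 kcal/mol; this step's own correction lies inside that range. The finer rule puts the reaction energy in free energy of a further step of the class at its electronic reaction energy less 18.1 kcal/mol, margin 1.2 kcal/mol, as far as that range reaches from the median; what the margin covers is the correction's spread, not the error of a reaction energy. This step by the coarser rule: 0.2 kcal/mol, against -3.8 kcal/mol from the calculation, a gap of 4.0 kcal/mol, outside that rule's margin of 2.0 kcal/mol. By the class's rule the estimate is 15.3 kcal/mol less 18.1 kcal/mol, or -2.8 kcal/mol: a gap of 1.0 kcal/mol to the computed -3.8 kcal/mol, inside that rule's margin of 1.2 kcal/mol; on this step the class's rule is the closer of the two.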